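The bonds to be made and broken stand in the reaction `CC[C:7]#[N+:5][CH2-:9].COC[CH:4]=[CH2:8]>>CC[C:7]1=[N:5][CH2:9][C@@H:4](COC)[CH2:8]1`. Two bonds form, C7-C8 and C9-C4, and none breaks. C8-C4, the double bond of the alkene, drops to a single bond. The reactant drawn on the left is a nitrile ylide, a chain of three heavy atoms, C7, N5 and C9, with an ethyl group on C7. The drawing places a formal positive charge on N5 and a formal negative charge on C9, and a triple bond joins C7 to N5. The second reactant is allyl methyl ether. Its alkene has a terminal methylene carbon, C8, and an inner carbon, C4, which bears the methoxymethyl group. The ether oxygen stands outside the reacting atoms, with one methylene group between it and C4. Each end of the three-atom chain meets one alkene carbon: the new bond at C7 goes to C8, and the new bond at C9 goes to C4. Three atoms from one reactant and two from the other make a ring of five atoms, four carbons and one nitrogen, in the sequence C7, N5, C9, C4, C8. In the drawn product a double bond joins C7 to N5, so the ring is a cyclic imine, and the ethyl group stays on C7. The product carries no formal charge. C9 is now a ring methylene between N5 and C4, and C8 is a ring methylene between C4 and C7. C4 holds four different groups, hydrogen, methoxymethyl, C9 and C8, and is drawn as one configuration of a stereocentre. Both new bonds belong to the same step. How high is its saddle point? Each number in a solvent rests on single points at the gas-phase geometries, in electronic energy at B3LYP-D3(BJ)/def2-SVP, and is set against the gas phase; the barrier is counted from the complex of the two partners; up to 0.5 kcal/mol counts as about the same. The calculation gives this addition a barrier of 8.3 kcal/mol in the gas phase. In the conductor-like model acetonitrile raises the barrier by 1.1 kcal/mol and toluene raises it by 0.6 kcal/mol. In SMD acetonitrile raises the barrier by 1.2 kcal/mol and toluene raises it by 0.5 kcal/mol: the second counts as about the same as in the gas phase. The conductor-like model and SMD lie within 0.5 kcal/mol of each other in the barrier, for each solvent. By charge is meant the IAO charge. The labelled atoms as drawn are C7, the nitrile carbon bearing the ethyl group, N5, the nitrogen beside it, C9, the methylene end, C4, the alkene carbon bearing the methoxymethyl group, and C8, the terminal alkene carbon; at these atoms C7-C8 forms, C9-C4 forms and C8-C4 drops to a single bond. Signs aside, the labelled atoms bear about as much charge at the transition state as at the reactant end of the path. In every 100 steps computed alike whose labelled atoms bear about as much charge, signs aside, at the transition state, acetonitrile in the conductor-like model lowers the barrier in 48, raises it in 17 and leaves it about the same in 35: this step belongs to the 17 with the higher barrier; in SMD acetonitrile raises this step's barrier.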